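A: The forecaster saw the structures, the bonds that change, the level, the medium and the question. It saw no number from the calculation: no energy, no length, no charge.

B: Then start where it started. What was on the page?

A: This step: `C[C:7](C)=[C:2](O)[CH:4]=[C:5](N)N>>C[C:7]1(C)[C:2](O)=[CH:4][C:5]1(N)N`.

B: Read it for me atom by atom.

A: C7 carries two methyl groups and is double-bonded to C2. C2 bears the hydroxyl group and is joined to C4, which carries one hydrogen. C4 is double-bonded to C5, and C5 bears two amino groups. On the right, C5-C7 forms and closes a four-membered ring. C2-C7 drops to a single bond, C2-C4 rises to a double bond and C5-C4 drops to a single bond. Nothing leaves the molecule.

B: How did the forecaster get from that drawing to a height for the climb?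

A: The forecaster pictured a four-electron ring closure of the open diene. It reasoned that a four-membered ring bought with lost conjugation would make the closure uphill. It expected the amino groups on C5 and the hydroxyl group on C2 to soften the cost of twisting the ends somewhat. It also reasoned that joining two heavily substituted carbons, C7 and C5, would cancel part of that help. The forecaster concluded that the barrier would stay high, a little below that of the unsubstituted parent.

B: And the look of the transition state?

A: The forecaster argued that an uphill closure would put the saddle point toward the product side. It concluded that the transition state would be late, with C5-C7 fairly well developed but still long.

B: Now the calculation. On what terms do we read its energies?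

A: The level is ωB97M-V/def2-TZVP//B3LYP-D3(BJ)/def2-SVP in the gas phase and the energies are given in electronic energy, unless something else is named; a barrier is counted from the minimum at the reactant end of the path.

B: How high is the climb?

A: Keeping the structures of the saddle point and of the minima on both sides as B3LYP-D3(BJ)/def2-SVP gave them, the barrier in electronic energy above the minimum at the reactant end of the path in the gas phase is 42.5 kcal/mol at B3LYP-D3(BJ)/def2-SVP, 45.7 kcal/mol at M06-2X/def2-TZVP and 44.1 kcal/mol at ωB97M-V/def2-TZVP. The blind forecast of 37.0 kcal/mol for the barrier in electronic energy above the minimum at the reactant end of the path at ωB97M-V/def2-TZVP//B3LYP-D3(BJ)/def2-SVP in the gas phase came out 7.1 kcal/mol too low.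

B: And where does the closure end up?

A: For the whole step the calculation has a reaction energy in electronic energy between the minima at the two ends of the path at ωB97M-V/def2-TZVP//B3LYP-D3(BJ)/def2-SVP in the gas phase that comes to 13.5 kcal/mol.

B: Take the new ring bond next. What distances does it have?

A: Two distances matter here: C5-C7 measuring 1.62 Å at the product end of the path and C5-C7 measuring 2.25 Å at the transition state. The forecast of 2.15 Å for C5-C7 came out 0.10 Å too short, which counts as a hit.

B: How far have the bonds come at the top of the climb, and what do the two ends of the new bond carry?

A: By bond order is meant the Wiberg bond order in the IAO basis, by charge the IAO charge, at B3LYP-D3(BJ)/def2-SVP. The dimethyl end has -0.11 e on C7 at the reactant end of the path and -0.11 e on C7 at the transition state. The diamino end has 0.24 e on C5 at the reactant end of the path and 0.27 e on C5 at the transition state.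

B: And the bond orders?

A: The ring bond shows C5-C7 with a bond order of 0.39, and C5-C7 has covered 42% of the way to its product bond order. The other three stand at C2-C7 with a bond order of 1.23, C2-C4 with a bond order of 1.53 and C5-C4 with a bond order of 1.18.

B: What sort of path is it, then?

A: Along the path the bonds change in one stage. As for the position of the saddle point, the blind forecast that the transition state would be late does not hold: the saddle point is central.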